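In `C[BH-:9](C)[N+:6](c1ccccc1)=[CH2:3]>>C[B:9](C)[N:6](c1ccccc1)[CH3:3]`, two methyl groups and the hydrogen H9 sit on B9, which has four bonds, the fourth of them to N6. N6 carries a phenyl group and is doubly bonded to C3, a methylene end with two hydrogens of its own. The drawing places a formal negative charge on B9 and a formal positive charge on N6. The starting molecule is the Lewis adduct of dimethylborane and the imine that formaldehyde gives with aniline, with boron attached at the imine nitrogen. B9 and C3 are both bonded to N6 and not to each other, and the phenyl group stands on the atom between them. In the step, the B9-H9 bond breaks and the H9-C3 bond forms, carrying H9 from boron to carbon, while C3-N6 drops to a single bond. The product is a neutral aminoborane: C3 is now a methyl carbon on N6, and B9 bears three groups and no hydrogen, with the formal charges of the adduct gone.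

Of this reaction's class 57 reactions are computed by us and summarised on a card (the numbers of one class's reactions, counted together); each is, as drawn, a hydride shift from boron to carbon in the Lewis adduct of a borane and an imine; they all start from the adduct of borane, dimethylborane, or another borane with a hydrogen on boron, and the N-methylimine of cyclobutanone, an imine of formaldehyde, an imine of acetone, or an N-methyl ketimine with two identical carbon groups on the imine carbon, and have their barrier counted from that adduct, not from the free reactants. Energies are electronic energies at ωB97M-V/def2-TZVP//B3LYP-D3(BJ)/def2-SVP in the gas phase; a barrier counts from the minimum at the reactant end of the path. On the card the middle eight tenths of the barriers run from 20.9 kcal/mol to 28.8 kcal/mol, around a median of 25.1 kcal/mol. Estimating each member by the median of all the others gives a mean absolute error of 2.6 kcal/mol, and 49% of the members come out within two kcal/mol. Estimated from the other members alone, this reaction's barrier is 25.1 kcal/mol. Calculated, this reaction's barrier is 24.9 kcal/mol. That lies inside the span of the card's middle eight tenths. At 0.2 kcal/mol too high, the estimate's miss is smaller than the card's mean error of 2.6 kcal/mol. At the saddle point, eight of ten of the card's reactions show H9-C3 at 1.88 Å to 1.99 Å; estimate 1.92 Å, calculation 1.95 Å; eight of ten of the card's reactions show B9-H9 at 1.25 Å to 1.27 Å; estimate 1.26 Å, calculation 1.26 Å.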